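Three bonds have to form and two have to break in `C[C:1](C)=[CH:8]F.N#Cc1ccc([C:6](=[O:9])[O:7][OH:10])cc1>>C[C:1]1(C)[C@@H:8](F)[O:10]1.N#Cc1ccc([C:6]([OH:9])=[O:7])cc1`. C1-O10 and C8-O10 are the new bonds that close a three-membered ring, and H10-O9 is the new bond that puts the hydrogen on the carbonyl oxygen of the peracid. O10-O7 breaks and O10-H10 breaks. In the same step, C1-C8 drops to a single bond, C6-O9 drops to a single bond and O7-C6 rises to a double bond.

The step drawn here, read from left to right, is an epoxidation of an alkene by a peracid (the Prilezhaev reaction).

Read the structures as drawn. In the alkene, C1 carries two methyl groups, and C8 carries a fluorine and a hydrogen. In the peracid, a benzene ring bears the cyano group opposite C6, C6 carries O9 and O7, O7 is joined to O10, and O10 carries H10. O10 is the oxygen that passes to the alkene, and the acid product keeps C6, O7 and O9, with the former H10 on O9. Four of the bonds on the list of changes meet at O10, and those are the ones to watch.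

What follows is electronic energy at B3LYP-D3(BJ)/def2-SVP in the gas phase, with each barrier counted from the complex of the two partners, wherever nothing else is named. Bond orders are Wiberg bond orders in the IAO basis.

Start the walk at O10 and the atoms around it, C1, C8, O7 and H10: at 24% of the stretch of the path in which the bonds change, the electronic energy at B3LYP-D3(BJ)/def2-SVP in the gas phase is 13.9 kcal/mol above the complex of the two partners, with C1-O10 at 2.26 Å (bond order 0.17), C8-O10 at 2.17 Å (0.20), H10-O9 at 1.68 Å (0.12), O10-H10 at 1.00 Å (0.74), O10-O7 at 1.72 Å (0.65).

Where does the transition state lie on this stretch? 34% of the stretch of the path in which the bonds change lies before the transition state. How high does the path stand there? The calculation gives a barrier of 14.6 kcal/mol in electronic energy above the complex of the two partners at B3LYP-D3(BJ)/def2-SVP in the gas phase. Beside it stands a barrier of 23.8 kcal/mol in electronic energy above the complex of the two partners at ωB97M-V/def2-TZVP//B3LYP-D3(BJ)/def2-SVP in the gas phase.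

How far have the bonds moved at that point, taken over all of them? The several forming and breaking bonds have made 24% of their change in bond order at the transition state, on average: by that measure (under 40% early, over 60% late) it is early; where it lies on the way, in per cent of the stretch, is another measure. Which oxygen bond has come further at the transition state, O10-O7 or O10-H10? O10-O7 is further along than O10-H10 at the transition state. And the two new bonds to the ring carbons, C8-O10 and C1-O10? C8-O10 and C1-O10 are about equally far along at the transition state.

Do the bonds change together or one after the other? Along the path O10-H10 lags behind O10-O7, and along the path C8-O10 changes before H10-O9. The path runs in one stage. At what point has O10-O7 made half of its change, and O10-H10? O10-O7 has made half of its change by 37% of the stretch of the path in which the bonds change, and O10-H10 has made half of its change by 84% of that stretch. And what of the hydrogen H10, as it passes from O10 to O9? Along the path H10-O9 and O10-H10 change together.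

Now look at H10-O9 and O10-H10: at 100% of the stretch of the path in which the bonds change, the electronic energy at B3LYP-D3(BJ)/def2-SVP in the gas phase is 39.7 kcal/mol below the complex of the two partners, with C1-O10 at 1.67 Å (bond order 0.76), C8-O10 at 1.46 Å (0.93), H10-O9 at 1.01 Å (0.70), O10-H10 at 1.62 Å (0.15), O10-O7 at 2.34 Å (0.02).

At 100% of that stretch the path is not yet at its end: the energy there lies 24.3 kcal/mol above the minimum at the product end of the path. For the whole step the calculation has a reaction energy that comes to -64.0 kcal/mol in electronic energy between the minima at the two ends of the path at B3LYP-D3(BJ)/def2-SVP in the gas phase.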